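Question: what happens, bond by bond, when `[BH3-:8][NH2+:1]COC` meets `[CH2:4]=[N:6]C1CC1`, and how high is the barrier?

Answer: In the amine borane N1 carries H1, a second hydrogen, the boron B8 and a methoxymethyl group, and it bears a positive formal charge; B8 carries H8 and two other hydrogens and bears a negative formal charge. In the imine the methylene carbon C4 is doubly bonded to N6, and N6 carries a cyclopropyl group, a ring of three carbons. The step as drawn is `COC[NH2+:1][BH3-:8].C1CC1[N:6]=[CH2:4]>>COC[NH:1][BH2:8].C1CC1[NH:6][CH3:4]`. The step drawn here, read from left to right, is a transfer of two hydrogens from an amine borane to an imine.

Read off the two sides, H1 moves from N1 to N6 and H8 moves from B8 to C4. Two bonds break, H1-N1 and B8-H8, and two form, H1-N6 and H8-C4. C4-N6 drops to a single bond. On the right-hand side N1 and B8 carry no formal charge, N1 keeps its methoxymethyl group and one hydrogen, B8 keeps two hydrogens, and C4 has become a methyl carbon on N6, which now holds the former H1 beside its cyclopropyl group. Both hydrogens come from the amine borane, and both land on the two atoms of the imine's double bond.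

The numbers below keep to the setting, unless another is named: electronic energy, B3LYP-D3(BJ)/def2-SVP, the gas phase, with a barrier measured from the complex of the two partners. Bond orders are Wiberg bond orders in the IAO basis.

The atoms to watch are H1, passing from N1 to N6, and H8, passing from B8 to C4. Once 25% of the stretch of the path in which the bonds change lies behind, the electronic energy at B3LYP-D3(BJ)/def2-SVP in the gas phase has come to 12.8 kcal/mol above the complex of the two partners; H1-N6 measures 1.58 Å (bond order 0.18), H8-C4 measures 1.76 Å (0.14), H1-N1 measures 1.07 Å (0.71), B8-H8 measures 1.24 Å (0.82).

Where does the transition state lie? The transition state lies at 41% of the stretch of the path in which the bonds change, and judged by how far the bond changes have come, the transition state is early.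

How high does it stand? The climb to it comes out as a barrier that comes to 18.0 kcal/mol in electronic energy above the complex of the two partners at B3LYP-D3(BJ)/def2-SVP in the gas phase. Beside it stands a barrier that comes to 23.4 kcal/mol in electronic energy above the complex of the two partners at ωB97M-V/def2-TZVP//B3LYP-D3(BJ)/def2-SVP in the gas phase.

How far has each of the four changing bonds come at the transition state? At the transition state, H1-N6, H8-C4, H1-N1 and B8-H8 are about equally far along.

Do H1-N6 and H8-C4 change together or one after the other? Along the path H1-N6 and H8-C4 change together. Along the path the bonds change in one stage.

The atoms to look at next are again H1 and H8. Once 50% of the stretch of the path in which the bonds change lies behind, the electronic energy at B3LYP-D3(BJ)/def2-SVP in the gas phase has come to 13.3 kcal/mol above the complex of the two partners; H1-N6 measures 1.12 Å (bond order 0.65), H8-C4 measures 1.38 Å (0.52), H1-N1 measures 1.49 Å (0.25), B8-H8 measures 1.45 Å (0.41).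

At 50% of that stretch the path is not yet at its end: the energy there lies 33.3 kcal/mol above the minimum at the product end of the path. The calculation gives a reaction energy that comes to -20.0 kcal/mol in electronic energy between the minima at the two ends of the path at B3LYP-D3(BJ)/def2-SVP in the gas phase.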